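How far does the barrier of this step depend on the kind of calculation, and what allowance do I need on a next step like it?

Start with the groups that sit on the reacting atoms, as drawn in `N=[C:8]=[C:7](N)C[C:5](=O)[OH:1]>>[H]/N=[C:8](\[OH:1])[C:7]1(N)C[C:5]1=O`. What changes in this step is this: a carbon-carbon bond forms, a carbon-oxygen bond forms, a carbon-oxygen bond breaks and a carbon-carbon double bond becomes a single bond; the class of this step holds steps that start from one molecule, taken from a public data set and computed anew, that share one pattern of such changes with it. The class takes in which changing bonds share an atom and leaves out all else in a structure; in size the members go up to 10 non-hydrogen atoms.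

The reactant is a ketenimine that carries a carboxylic acid on a methylene group. C8 stands between two double bonds: one goes to a nitrogen bearing one hydrogen, the other to C7. C7 bears an amino group and the methylene group. That methylene group links C7 to C5, the acid carbon, which holds a carbonyl oxygen and the hydroxyl oxygen O1.

Four changes connect these atoms. The C5-C7 bond forms, the C5-O1 bond breaks, the O1-C8 bond forms, and C7-C8 drops to a single bond. At the saddle point, C5, C7, C8 and O1 form a ring of four atoms.

New in the product, `[H]/N=[C:8](\[OH:1])[C:7]1(N)C[C:5]1=O`, is a three-membered ring of C5, C7 and the methylene carbon: a cyclopropanone with its carbonyl group at C5. C8, now a substituent on the ring at C7, bears O1 as a hydroxyl group next to its imine nitrogen.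

Both barriers are electronic energies in the gas phase, counted from the minimum at the reactant end of the path, on geometries from B3LYP-D3(BJ)/def2-SVP. This step's barrier is 50.7 kcal/mol at B3LYP-D3(BJ)/def2-SVP and 54.0 kcal/mol at ωB97M-V/def2-TZVP: it moves by +3.3 kcal/mol. Among the 125 steps of its class computed alike the median move is +0.1 kcal/mol; between -1.9 kcal/mol and +3.1 kcal/mol lie eight of ten: this step lies over the upper end of that span. In the median the class hardly moves, by +0.1 kcal/mol: what matters is the allowance; the barrier at ωB97M-V/def2-TZVP of a next step computed alike is estimated by its barrier at B3LYP-D3(BJ)/def2-SVP with the class's median added, give or take 3.0 kcal/mol: eight of ten or more of the counted steps lay inside. With nothing added this step's barrier at B3LYP-D3(BJ)/def2-SVP lies 3.3 kcal/mol from the one at ωB97M-V/def2-TZVP; the class's median brings it to 50.8 kcal/mol, which is 3.2 kcal/mol off: outside the allowance. The 125 steps counted include this step.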